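What could the forecaster see, and what was hidden? It saw the reactant `C[C-:5]1[NH:9][C@:8]1(N)[C:1](N)=[NH2+]`, the product `[H]/[N:9]=[C:5](\C)[C:8](N)=[C:1](N)N` and the bonds that change. It saw no energy, no distance and no frequency.

The drawn structures say this. The reactant holds a three-membered ring of C5, N9 and C8. C5 bears a methyl group and a formal negative charge. C8 bears an amino group and is joined to C1, the carbon of a group that is drawn with a formal positive charge on one of its nitrogen atoms. In the product the ring is gone: C8-N9 breaks, C5-N9 rises to a double bond, C8-C1 rises to a double bond, the double bond from C1 to the charged nitrogen drops to a single bond, and both formal charges have vanished. No atom moves from one neighbour to another.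

From this the forecaster reasoned that the electron pair on C5 would push toward N9. It reasoned that the electrons of the breaking bond would pass over C8 toward C1, where the positive charge should take them up. The forecaster argued that opening the small ring and cancelling two opposite charges should make the step strongly exothermic, and that the barrier should therefore be small. The forecaster inferred that such a step should have an early transition state that would still look like the reactant. The breaking bond was expected to be only somewhat stretched from its ring value, with the new double bonds scarcely developed.

What has to be known first? Whether the opening passes through anything on the way. In the calculation the path has a single stage, and the saddle point carries a single imaginary frequency of 550i cm-1.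

How long is the breaking bond there? The optimised structures have C8-N9 measuring 1.49 Å at the reactant end of the path and C8-N9 measuring 1.75 Å at the transition state. On that distance, the forecast of 1.90 Å for C8-N9 came out 0.15 Å too long, which counts as a hit.

A length alone does not say how much bonding is left, and a convention is needed for that: by bond order is meant the Wiberg bond order in the IAO basis, by charge the IAO charge, at B3LYP-D3(BJ)/def2-SVP. The saddle point shows C8-N9 with a bond order of 0.55 at the transition state, and C8-N9 has covered 39% of the way to its product bond order. What of the other bonds? The calculation finds C5-N9 with a bond order of 1.35, C8-C1 with a bond order of 1.27 and C8-C5 with a bond order of 0.90. Does charge move between the two ends of the breaking bond? The nitrogen carries -0.38 e on N9 at the reactant end of the path and -0.37 e on N9 at the transition state. The carbon carries 0.15 e on C8 at the reactant end of the path and 0.14 e on C8 at the transition state. As to where the saddle point lies along the path, the blind forecast that the transition state would be early holds: this is an early transition state.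

Now the energies, and here too a convention comes before any number: energies are given in electronic energy at ωB97M-V/def2-TZVP//B3LYP-D3(BJ)/def2-SVP in the gas phase, unless something else is named, and a barrier is counted from the minimum at the reactant end of the path. Where does the path end? The ring opening has a reaction energy in electronic energy between the minima at the two ends of the path at ωB97M-V/def2-TZVP//B3LYP-D3(BJ)/def2-SVP in the gas phase that comes to -71.2 kcal/mol. How high is the climb, and how does it depend on the method? On the geometry's own level the calculation gives a barrier in electronic energy above the minimum at the reactant end of the path at B3LYP-D3(BJ)/def2-SVP in the gas phase that comes to 5.0 kcal/mol. A second functional yields a barrier in electronic energy above the minimum at the reactant end of the path at M06-2X/def2-TZVP//B3LYP-D3(BJ)/def2-SVP in the gas phase that comes to 6.7 kcal/mol. The reference method of this text returns a barrier in electronic energy above the minimum at the reactant end of the path at ωB97M-V/def2-TZVP//B3LYP-D3(BJ)/def2-SVP in the gas phase that comes to 5.9 kcal/mol. The blind forecast of 7.0 kcal/mol for the barrier in electronic energy above the minimum at the reactant end of the path at ωB97M-V/def2-TZVP//B3LYP-D3(BJ)/def2-SVP in the gas phase came out 1.1 kcal/mol too high, which counts as a hit.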